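`CC(=O)[C@@:3]1(C)[CH:1]=[CH:7][CH2:5]1`

Two groups share one ring carbon here: C3 carries an acetyl group and a methyl group, and it bears no hydrogen: `CC(=O)[C@@:3]1(C)[CH:1]=[CH:7][CH2:5]1>>CC(=O)/[C:3](C)=[CH:1]\[CH:7]=[CH2:5]`.

As drawn, from left to right, this step is an electrocyclic ring opening of a cyclobutene.

Start with the reactant, `CC(=O)[C@@:3]1(C)[CH:1]=[CH:7][CH2:5]1`. Its ring has four carbons: C3, C1, C7 and C5. C1 and C7 are the two alkene carbons, each with one hydrogen, joined by the only carbon-carbon double bond in the molecule. C1 is bonded directly to C3. C5 is the methylene carbon of the ring, with two hydrogens, bonded to C7 on one side and to C3 on the other. The acetyl group is attached to C3 through its carbonyl carbon, which places the carbonyl one bond outside the ring. None of its atoms carries a label, and its carbon-oxygen double bond is drawn the same on both sides of the arrow. C3 has four different neighbours as drawn: the acetyl carbon, the methyl carbon, C1 and C5. The drawing marks it as a stereocentre.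

Now the changes, all in the same step. C3-C5 breaks, and the ring is gone with it. C3-C1 rises to a double bond. C7-C5 rises to a double bond. C1-C7 drops to a single bond. No hydrogen moves, and no atom is added or lost.

The product, `[CH2:5]=[CH:7]/[CH:1]=[C:3](/C)C(C)=O`, is an open-chain diene. C3 now bears its acetyl and methyl groups on a double bond to C1, with the acetyl group drawn cis to C7, and C5 is now a methylene end, double-bonded to C7.

In this class one molecule passes through the saddle point; level, geometries and harmonic frequencies: B3LYP-D3(BJ)/def2-SVP, gas phase; both barriers count from the reactant at its lowest located minimum. Vibrations keep half a quantum each even at absolute zero: the zero-point energy; its change on the way to the saddle point goes into the barrier. The barrier goes from 27.2 kcal/mol in electronic energy to 25.4 kcal/mol with zero-point energy: by -1.8 kcal/mol. In the 208 reactions counted for this class the median correction is -1.8 kcal/mol, four in five from -2.1 kcal/mol to -1.6 kcal/mol. Among these reactions a correction of -1.8 kcal/mol brought the electronic barrier to the one with zero-point energy, within a margin of 0.3 kcal/mol, in at least four cases in five. Here: 27.2 kcal/mol less 1.8 kcal/mol leaves 25.4 kcal/mol, against 25.4 kcal/mol computed: 0.0 kcal/mol apart, inside the margin.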